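Two bonds have to be made in `[N-:1]=[N+:2]=[O:8].CC(=O)OC[C:3]1=[CH:7]CCC1>>CC(=O)OC[C@:3]12CCC[C@H:7]1[O:8][N:2]=[N:1]2`: O8-C7 and N1-C3 are new, while O8-N2 and C7-C3 are drawn double on the left and single on the right. As drawn, from left to right, this step is a 1,3-dipolar cycloaddition of nitrous oxide to an alkene. The three-atom partner is nitrous oxide, `[N-:1]=[N+:2]=[O:8]`, an open chain of N1, N2 and O8 with N2 at its centre. As drawn, N2 carries a formal positive charge, N1 at one end of the chain carries a formal negative charge, and O8 at the other end carries no charge. N1-N2 and O8-N2 are both drawn as double bonds. The other partner, `CC(=O)OC[C:3]1=[CH:7]CCC1`, is a cyclopentene: a carbocycle of five atoms whose one double bond joins C3 and C7. The three remaining ring atoms are methylene groups. C7 bears a hydrogen atom. C3 bears no hydrogen; its substituent is an acetoxymethyl side chain, a methylene group carrying the oxygen of an acetate ester. None of the atoms of the ester group is labelled, and none of its bonds changes. The two ends of the chain are the atoms that bond to the alkene: O8 to C7, the carbon with the hydrogen, and N1 to C3, the carbon with the side chain. In `CC(=O)OC[C@:3]12CCC[C@H:7]1[O:8][N:2]=[N:1]2` a new ring runs through C3, C7, O8, N2 and N1, and it shares C3-C7 with the carbocycle. C3 now bears N1, C7 bears O8 and keeps its hydrogen, and both are drawn as stereocentres. The formal charges are gone, and N1-N2 is drawn double on both sides. Geometries from B3LYP-D3(BJ)/def2-SVP; on them electronic energies in the gas phase, barriers from the separated molecules. The barrier of this step: 28.8 kcal/mol at M06-2X/def2-TZVP; 25.5 kcal/mol at ωB97M-V/def2-TZVP; the move, -3.3 kcal/mol. In its class, 76 steps computed alike, the same change comes to -3.1 kcal/mol in the median and to between -3.5 kcal/mol and -2.7 kcal/mol in eight of ten: this step lies inside that span. What to allow for on a next step of this class computed alike: 0.4 kcal/mol around the barrier at M06-2X/def2-TZVP with the class's median added, as in eight of ten or more of these steps. On this step itself 28.8 kcal/mol with the median added gives 25.7 kcal/mol, 0.2 kcal/mol from the 25.5 kcal/mol at ωB97M-V/def2-TZVP: within that allowance; taken as it is, the barrier at M06-2X/def2-TZVP misses that at ωB97M-V/def2-TZVP by 3.3 kcal/mol; this step is itself among the 76 steps counted.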